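`C[C:1]1=[N+:5]([O-:6])CCC1.COC(=O)C[C:8]#[CH:3]`

Notes for later. The ring to keep in view has five atoms: C1, N5, O6, C3 and C8. The bonds to watch in this step lie on that ring. The step as drawn: `C[C:1]1=[N+:5]([O-:6])CCC1.COC(=O)C[C:8]#[CH:3]>>COC(=O)C[C:8]1=[CH:3][O:6][N:5]2CCC[C@@:1]21C`. The step drawn here, read from left to right, is a 1,3-dipolar cycloaddition of a nitrone to an alkyne.

Reading the left side: C1 carries a methyl group and is double-bonded to N5. N5 has a formal plus charge and holds O6, which has a formal minus charge. A chain of three methylene groups links N5 back to C1, closing the ring of that partner. The other partner has a triple bond between C8 and C3. C3 is the terminal carbon and carries its hydrogen; C8 carries a methylene group joined to the ester group.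

Reading the right side: O6 now sits on C3 and C1 sits on C8, so a new ring closes through C1, N5, O6, C3 and C8. Two bonds form, C1-C8 and O6-C3. C1-N5 drops to a single bond and C8-C3 drops to a double bond, and the drawn charges on N5 and O6 are gone. C1 carries no hydrogen: its four neighbours are the methyl carbon, N5, C8 and a methylene carbon of the old ring. The two rings share C1-N5.

Still open: where the transition state lies on the path, and how high it stands. For all the numbers below: unless the sentence names something else, read every energy as electronic energy at B3LYP-D3(BJ)/def2-SVP in the gas phase and every barrier as measured from the complex of the two partners. Likewise, by bond order is meant the Wiberg bond order in the IAO basis.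

Look at C1-C8 and O6-C3 here. At 26% of the stretch of the path in which the bonds change, the electronic energy at B3LYP-D3(BJ)/def2-SVP in the gas phase is 19.1 kcal/mol above the complex of the two partners, with C1-C8 at 2.43 Å (bond order 0.17), O6-C3 at 2.16 Å (0.22).

Where does the transition state lie? The transition state is reached at 40% of the stretch of the path in which the bonds change. How high is it? The calculation finds a barrier that comes to 21.2 kcal/mol above the complex of the two partners, in electronic energy at B3LYP-D3(BJ)/def2-SVP in the gas phase. The same climb at the second level comes out as a barrier that comes to 23.8 kcal/mol above the complex of the two partners, in electronic energy at ωB97M-V/def2-TZVP//B3LYP-D3(BJ)/def2-SVP in the gas phase. Is the transition state early or late? Early or late is judged here by the bond orders: on average the two forming bonds have come 32% of their way at the transition state (early under 40%, late over 60%), which makes it early; the place on the way, in per cent of the stretch, is a second measure. The path runs in one stage.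

Now C1-C8 and O6-C3 once more. At 73% of the stretch of the path in which the bonds change, the electronic energy at B3LYP-D3(BJ)/def2-SVP in the gas phase is 1.4 kcal/mol above the complex of the two partners, with C1-C8 at 1.90 Å (bond order 0.73), O6-C3 at 1.65 Å (0.81). The point at 73% of that stretch is not the path's end: its energy stands 36.7 kcal/mol above the minimum at the product end of the path. The step has a -35.3 kcal/mol reaction energy between the minima at the two ends of the path, in electronic energy at B3LYP-D3(BJ)/def2-SVP in the gas phase.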